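`CC(C)[N+:6]([B-:8](F)(F)[CH2:3][CH:5]=[CH2:1])=[CH2:2]>>CC(C)[N:6]([B:8](F)F)[CH2:2][CH2:1][CH:5]=[CH2:3]`

`N#CC[N+:6]([B-:8](F)(F)[CH2:3][CH:5]=[CH2:1])=[CH2:2]>>N#CC[N:6]([B:8](F)F)[CH2:2][CH2:1][CH:5]=[CH2:3]`

The two reactions shown share their class: either one, taken from left to right as drawn, is a transfer of the allyl group from boron to the imine carbon within the adduct of an allylborane with an imine, over a ring of six, giving an aminoborane.

One group separates the two structures: an isopropyl group in the isopropyl member, a cyanomethyl group in the cyanomethyl member. On the left-hand side of each reaction stands the adduct. N6 is joined to B8, which carries two fluorines and an allyl chain, and N6 is double-bonded to the methylene carbon C2. The allyl chain runs from B8 through C3 and C5 to the end carbon C1, with its double bond between C5 and C1. Boron bears a formal negative charge and nitrogen a formal positive one. On the right-hand side of each reaction stands an aminoborane with no formal charges, and the chain now runs from N6 through C2, C1 and C5 to the end carbon C3. The changes are the same for both members. C1-C2 forms, a new carbon-carbon bond, and C3-B8 breaks. C1-C5 drops to a single bond, C5-C3 rises to a double bond, and N6-C2 drops to a single bond. The varied group sits directly on N6 on both sides, so it stands on an atom whose bonds change.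

A difference of 1.0 kcal/mol or less is too close to call; above that, the lower reaction energy is the more negative or less positive one; what is compared throughout is the reaction energy at B3LYP-D3(BJ)/def2-SVP in the gas phase; either member's reaction energy is a difference between the reactant and the product, each at its lowest located minimum: right-hand side less left-hand side; the structures of reactants and products were optimised once, at B3LYP-D3(BJ)/def2-SVP, and their harmonic frequencies come from that level too; the conditions behind a free energy are an ideal gas at 1 atm for each molecule, and 298.15 K.

The isopropyl member has a reaction energy of -25.1 kcal/mol in electronic energy, the cyanomethyl member one of -28.2 kcal/mol: a difference of 3.1 kcal/mol, and the cyanomethyl member lies lower.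

The reaction energies in free energy are -22.9 kcal/mol (the isopropyl member) and -25.2 kcal/mol (the cyanomethyl member); the difference comes to 2.3 kcal/mol, and the lower value belongs to the cyanomethyl member.

On paper, the cyanomethyl member's reaction forwards and the isopropyl member's backwards add up to an exchange, whose energy is the cyanomethyl member's reaction energy less the isopropyl member's.

The shifts from electronic energy to free energy are +2.2 kcal/mol (the isopropyl member) and +3.0 kcal/mol (the cyanomethyl member): the difference goes from -3.1 kcal/mol to -2.3 kcal/mol, a change of 0.8 kcal/mol.

Within the class (182 counted pairs from 134 reactions), the median shift of a reaction energy is 1.7 kcal/mol in size, the median change of a difference 0.5 kcal/mol; eight in ten differences change by 0.9 kcal/mol or less; 102 pairs can be ranked in electronic energy, and in free energy the ranking is unchanged in 87, reversed in none and lost, as too close, in 15; this pair is one of the pairs counted for the class.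

For a pair of the class that was not counted, the difference in electronic energy is kept as the estimate in free energy, with 0.9 kcal/mol either way covering eight cases out of ten; in 87 of the 102 ranked pairs the lower member stays the same; one reaction energy alone shifts by 1.7 kcal/mol in the median, at least double the 0.5 kcal/mol of a difference; what is measured is the change of the kind of energy, not the error of the harmonic treatment.

In this pair the difference changes by 0.8 kcal/mol, within the rule's 0.9 kcal/mol; the cyanomethyl member stays the lower member, in electronic energy and in free energy.

How often such an estimate holds was counted on some computed cases of the class; for further cases it may hold less often.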